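The forecaster could see the two drawn structures, the list of bonds that change, the level and the medium; no energy, length or bond order from the calculation was available to it. The step is `C[C:1]1(C)[CH:6]2[C:4]1(O)[C:3]2(N)N>>C[C:1](C)=[C:4](O)[CH:6]=[C:3](N)N`. In the reactant `C[C:1]1(C)[CH:6]2[C:3](N)(N)[C:4]21O` four carbons make up two fused three-membered rings. C4 and C6 are bonded to one another and each is bonded to both C1 and C3. C1 bears two methyl groups, C3 bears two amino groups, C4 bears the hydroxyl group, and C6 bears one hydrogen. In the product `C[C:1](C)=[C:4](O)[CH:6]=[C:3](N)N` the rings are gone and the four carbons form an open chain. Between the two pictures C4-C3 breaks and C1-C6 breaks. C4-C1 rises to a double bond, and C3-C6 rises to a double bond. The reacting atoms form a ring of four atoms at the transition state.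

The forecaster reasoned that the two amino groups on C3 could support positive or radical character building there as C4-C3 stretches. It reasoned that the hydroxyl group on C4 should make C4 a good partner for the new double bond to C1. It therefore expected C4-C3 to be the longer of the two breaking bonds at the transition state. The forecaster thought that the two methyl groups on C1 would give little electronic help, so that C1-C6 should be stretched to a smaller extent. The forecaster argued that opening the fused rings would release much energy and that the product would gain conjugation. From this release and from the help of the amino groups it expected an early transition state. On the same reasoning the barrier should come out below that of an unsubstituted parent.

The geometry comes before the energies. At the saddle point the calculation gives lengths of 1.64 Å for C4-C3 and 2.21 Å for C1-C6 at the transition state. For what follows, by bond order is meant the Wiberg bond order in the IAO basis, by charge the IAO charge, at B3LYP-D3(BJ)/def2-SVP on the data set's geometries. The calculation gives C4-C3 with a bond order of 0.74 at the transition state and C1-C6 with a bond order of 0.52. On how far each breaking bond has come: C4-C3 stands at 19% of its change in bond order, and C1-C6 stands at 44% of its change in bond order. On the two side by side: at the transition state, C1-C6 is further along than C4-C3. The two bonds that become double bonds appear as C4-C1 with a bond order of 1.20 at the transition state and C3-C6 with a bond order of 1.08. On the average of the breaking bonds: the two breaking bonds have made 31% of their change in bond order on average. The charges on the ends of C1-C6 are given as C1 with a charge of 0.07 e and C6 with a charge of -0.34 e.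

The question of height comes next, and with it a convention: energies are given in electronic energy at B3LYP-D3/TZVP in the gas phase, unless something else is named, and a barrier is counted from the reactant as the data set optimised it on its own. The RGD1 data set reports no path followed from this saddle point at a DFT level; it assigned the saddle point to this reaction with a trained classifier; the energies, at B3LYP-D3/TZVP, are the set's own, and the bond orders and charges are ours, at B3LYP-D3(BJ)/def2-SVP on the set's geometries. The data set lists this step in the opposite direction: the side told here as the reactant is the one that it lists as the product, and the barrier told here is counted from the data set's own energies of the saddle point and of that side. For the ring opening the calculation gives a barrier of 34.7 kcal/mol in electronic energy at B3LYP-D3/TZVP in the gas phase (above the reactant as the data set optimised it on its own). Across the whole step it gives a reaction energy of -49.2 kcal/mol in electronic energy at B3LYP-D3/TZVP in the gas phase (between the molecules of the two sides, each as the data set optimised it on its own). For the back reaction it gives a reverse barrier in electronic energy at B3LYP-D3/TZVP in the gas phase (above the product as the data set optimised it on its own) that comes to 83.9 kcal/mol.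

The verdicts can now be set out item by item. On the bond next to the amino groups: the blind forecast of 2.15 Å for C4-C3 at the transition state came out 0.51 Å too long. On the bond next to the methyl groups: the forecast of 1.85 Å for C1-C6 came out 0.36 Å too short. On the position of the transition state: the blind forecast that the transition state would be early holds: this is an early transition state. On the height of the barrier: the blind forecast of 22.0 kcal/mol for the barrier in electronic energy at B3LYP-D3/TZVP in the gas phase (above the reactant as the data set optimised it on its own) came out 12.7 kcal/mol too low.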